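`Fc1ccccc1-c1cccc[n:6]1.C[C:4](=[O:9])[O:5][OH:2]`

N6 is the ring nitrogen of `Fc1ccccc1-c1cccc[n:6]1`, a six-membered ring with one nitrogen. It bears no hydrogen and no substituent, and one of the two ring carbons bonded to it carries a phenyl ring that has a fluorine on the carbon next to the junction between the rings. In `C[C:4](=[O:9])[O:5][OH:2]`, C4 carries a methyl group, a doubly bonded O9 and a singly bonded O5; O5 is bonded to O2, and O2 to H2.

The reaction as drawn is `Fc1ccccc1-c1cccc[n:6]1.C[C:4](=[O:9])[O:5][OH:2]>>Fc1ccccc1-c1cccc[n+:6]1[O-:2].C[C:4]([OH:9])=[O:5]`.

As drawn, from left to right, this step is an oxidation of a pyridine at nitrogen to its N-oxide by a peracid.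

Which oxygen ends up on the nitrogen? N6-O2 forms and O2-O5 breaks: O2 passes from O5 to N6. In `Fc1ccccc1-c1cccc[n+:6]1[O-:2]`, N6 carries a formal positive charge and O2, bonded to N6 alone, a formal negative charge.

Where does the hydrogen go? O2-H2 breaks and H2-O9 forms: H2 passes from O2 to O9, the oxygen doubly bonded to C4 in the peracid.

What becomes of the two oxygens on C4? C4-O9 drops to a single bond and O5-C4 rises to a double bond. The second product is `C[C:4]([OH:9])=[O:5]`, acetic acid.

The structures are the gas-phase ones throughout, and a solvent model is laid on them in single-point calculations; every barrier is taken from the separated molecules; one level serves throughout, B3LYP-D3(BJ)/def2-SVP, and the energies are electronic.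

This step has a barrier of 7.4 kcal/mol in a conductor-like polarizable continuum model of acetonitrile and one of 9.2 kcal/mol in the SMD (solvation model based on density) continuum model of acetonitrile; the shift with the change of model is +1.8 kcal/mol.

Across the 55 steps counted in this class, eight of ten shifts lie from +0.9 kcal/mol to +1.7 kcal/mol, around a median of +1.4 kcal/mol; this step is one of the counted; it lies above that span.

With a further step of the class in view, add 1.4 kcal/mol to its barrier in the conductor-like model of acetonitrile to estimate the one in the SMD model of acetonitrile, in most cases within 0.5 kcal/mol, the farthest that the span runs from its median; that margin is on the change of model alone.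

Carried out on this step, the rule gives 7.4 kcal/mol plus 1.4 kcal/mol, that is 8.8 kcal/mol; in the SMD model of acetonitrile the calculation finds 9.2 kcal/mol, and that leaves 0.4 kcal/mol, inside the margin; with nothing added the gap would be 1.8 kcal/mol; the margin goes by the span's longer side, so a step past the end that lies nearer the median may still be inside it.

How often such an estimate holds was counted on some computed cases of the class; for further cases it may hold less often.

On the same geometries the more reliable ωB97M-V/def2-TZVP puts this step's gas-phase barrier 10.9 kcal/mol higher than B3LYP-D3(BJ)/def2-SVP does.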